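Look at the two molecules before anything else. In `Br[c:8]1[cH:5][cH:7]o[cH:4]1` a ring oxygen joins C4 and C7, and the bromine sits on C8, next to C4. In `O=C1C=CC(=O)[CH:9]=[C:1]1F` the fluorine sits on C1, and both C1 and C9 stand next to a carbonyl carbon. Which bonds must be made? C7-C9 forms and C4-C1 forms, giving `O=C1C=CC(=O)[C@H:9]2[C@@H:7]3O[C@@H:4]([C:8](Br)=[CH:5]3)[C@@:1]12F`, where C1 has no hydrogen left. The reacting atoms form a ring of six atoms at the transition state, and its shape is endo.

What would you say about the energies from the structures alone? The forecaster reasoned that two carbonyl groups beside the reacting double bond, helped by the pull of fluorine, should make the quinone a willing partner. It reasoned that the bromine would change the furan only slightly. The furan would have to give up its cyclic conjugation on the way, and the forecaster thought that this, with the filling of C1, should push the barrier back up to a middling height. For the reaction energy, the forecaster argued that the gain from two new single bonds would be eroded by that same loss and by the oxygen bridge.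

Now you need a convention for the energies: the level is ωB97M-V/def2-TZVP//B3LYP-D3(BJ)/def2-SVP in the gas phase and the energies are given in electronic energy, unless something else is named; a barrier is counted from the separated molecules. For this saddle point the calculation gives a 16.5 kcal/mol barrier in electronic energy above the separated molecules at ωB97M-V/def2-TZVP//B3LYP-D3(BJ)/def2-SVP in the gas phase. On the height of the climb, the blind forecast of 15.5 kcal/mol for the barrier in electronic energy above the separated molecules at ωB97M-V/def2-TZVP//B3LYP-D3(BJ)/def2-SVP in the gas phase was 1.0 kcal/mol too low, which counts as a hit. The step ends with a -12.4 kcal/mol reaction energy in electronic energy between the separate, relaxed molecules of the two sides at ωB97M-V/def2-TZVP//B3LYP-D3(BJ)/def2-SVP in the gas phase. The blind forecast of -13.0 kcal/mol for the reaction energy in electronic energy between the separate, relaxed molecules of the two sides at ωB97M-V/def2-TZVP//B3LYP-D3(BJ)/def2-SVP in the gas phase was 0.6 kcal/mol too low, which counts as a hit.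

Is that barrier the only number you can quote for this saddle point? Keep the geometries and change the level: on the geometries optimised at B3LYP-D3(BJ)/def2-SVP, the saddle point's and those of the minima on both sides, the barrier in electronic energy above the separated molecules in the gas phase comes to 14.5 kcal/mol at B3LYP-D3(BJ)/def2-SVP, 14.2 kcal/mol at M06-2X/6-31G(d), 17.5 kcal/mol at M06-2X/def2-TZVP, 15.7 kcal/mol at ωB97X-D/def2-SVP and 16.5 kcal/mol at ωB97M-V/def2-TZVP. Take the shifts against the geometry's own level one at a time. To begin, going from B3LYP-D3(BJ)/def2-SVP to M06-2X/6-31G(d)//B3LYP-D3(BJ)/def2-SVP, in electronic energy in the gas phase, moves the barrier, counted from the separated molecules, by 0.3 kcal/mol, which counts as about the same. With the same functional and another basis, going from B3LYP-D3(BJ)/def2-SVP to M06-2X/def2-TZVP//B3LYP-D3(BJ)/def2-SVP, in electronic energy in the gas phase, raises the barrier, counted from the separated molecules, by 3.0 kcal/mol. Finally, going from B3LYP-D3(BJ)/def2-SVP to ωB97X-D/def2-SVP//B3LYP-D3(BJ)/def2-SVP, in electronic energy in the gas phase, raises the barrier, counted from the separated molecules, by 1.3 kcal/mol.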